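The reactant `Oc1nc([NH2:3])[cH:5][nH]1` is a five-membered ring that holds two nitrogen atoms and three carbon atoms. One ring carbon bears a hydroxyl group and lies between the two ring nitrogens. A second ring carbon bears the amino group, whose nitrogen is N3. The third ring carbon is C5, the direct neighbour of the amino-bearing carbon; it carries the hydrogen H5 and is bonded on its other side to the ring nitrogen that holds a hydrogen of its own. N3 and C5 are thus separated by a single ring carbon, and H5 has to pass across that gap.

The step moves one hydrogen and nothing else. C5-H5 breaks and N3-H5 forms. In the product `Oc1nc([NH3+:3])[c-:5][nH]1` the exocyclic nitrogen is drawn with three hydrogens and a formal positive charge, while C5 is drawn without its hydrogen and with a formal negative charge. A neutral molecule without formal charges is turned into one with two opposite formal charges on atoms that are one carbon apart.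

Two questions are open. How high is the saddle point for this transfer, and how does that number differ among the levels at which it has been evaluated? The saddle point and the minima on both sides of it were optimised at B3LYP-D3(BJ)/def2-SVP, and each further level is a single point on those geometries. As a convention for what comes next, energies are given in electronic energy at B3LYP-D3(BJ)/def2-SVP in the gas phase, unless something else is named, and a barrier is counted from the minimum at the reactant end of the path.

For the product side, the geometry's own level yields a reaction energy in electronic energy between the minima at the two ends of the path at B3LYP-D3(BJ)/def2-SVP in the gas phase that comes to 65.6 kcal/mol. The same quantity, evaluated without the dispersion term, is a reaction energy in electronic energy between the minima at the two ends of the path at B3LYP/def2-SVP//B3LYP-D3(BJ)/def2-SVP in the gas phase that comes to 65.6 kcal/mol. The third level in the series returns a reaction energy in electronic energy between the minima at the two ends of the path at M06-2X/def2-TZVP//B3LYP-D3(BJ)/def2-SVP in the gas phase that comes to 62.0 kcal/mol.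

Turning to the height of the saddle point, on the geometries optimised at B3LYP-D3(BJ)/def2-SVP, the saddle point's and those of the minima on both sides, the barrier in electronic energy above the minimum at the reactant end of the path in the gas phase comes to 77.4 kcal/mol at B3LYP-D3(BJ)/def2-SVP, 77.3 kcal/mol at B3LYP/def2-SVP and 77.4 kcal/mol at M06-2X/def2-TZVP. Taking the levels one by one against the reference, set against B3LYP-D3(BJ)/def2-SVP, B3LYP/def2-SVP//B3LYP-D3(BJ)/def2-SVP moves the barrier, counted from the minimum at the reactant end of the path, by 0.1 kcal/mol, which counts as about the same, both in electronic energy in the gas phase. For the remaining level, set against B3LYP-D3(BJ)/def2-SVP, M06-2X/def2-TZVP//B3LYP-D3(BJ)/def2-SVP moves the barrier, counted from the minimum at the reactant end of the path, by 0.0 kcal/mol, which counts as about the same, both in electronic energy in the gas phase.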